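How much does the barrier of this step depend on the kind of calculation: `CC(C)(C[CH2:9]C)[CH:4]=[O:5]>>CC1(C)C[CH:9](C)[CH:4]1[OH:5]`?

Two bonds have to be made, C9-C4 and O5-H9, and one has to be broken, C9-H9, while C4-O5 drops to a single bond. The steps of its class are taken from two public data sets and computed anew: those in which the same pattern of bonds between the same elements forms, breaks and changes in order.

Let us read the reactant, `C[CH2:9]CC(C)(C)[CH:4]=[O:5]`, along its chain. It is an open-chain aldehyde with no ring and no formal charge. C4 is the aldehyde carbon: it carries one hydrogen, is double-bonded to O5, and has a quaternary carbon as its other neighbour. That quaternary carbon bears two methyl groups. A methylene group joins it to C9. C9 is itself a methylene carbon, and it bears H9, another hydrogen and the methyl group that ends the chain. Between C4 and C9 stand two carbons, the quaternary one and the methylene one.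

One molecule goes in and one comes out, and the two are isomers. H9 passes from C9 to O5, and C9 becomes bonded to C4. At the saddle point, C9, H9, O5 and C4 form a ring of four atoms.

The product, `C[CH:9]1CC(C)(C)[CH:4]1[OH:5]`, is a cyclobutanol, and what is new in it is a ring of four carbons. C4 now bears a hydroxyl group, whose hydrogen is H9, and keeps its own hydrogen. C9 now bears its methyl group, one hydrogen and the ring bond to C4. The drawn structures mark no configuration at C4 or C9.

Barriers from the minimum at the reactant end of the path, in electronic energy, in the gas phase, on geometries optimised at B3LYP-D3(BJ)/def2-SVP. This step's barrier reads 85.7 kcal/mol at M06-2X/def2-TZVP and 85.3 kcal/mol at ωB97M-V/def2-TZVP, a move by -0.4 kcal/mol. That move has a median of -0.4 kcal/mol in its class (95 steps computed alike) and runs from -1.8 kcal/mol to +0.6 kcal/mol in eight of ten: this step lies inside that span. Between M06-2X/def2-TZVP and ωB97M-V/def2-TZVP the class's median move is small, -0.4 kcal/mol: on a next step of this class computed alike it is the allowance that counts: 1.4 kcal/mol around the barrier at M06-2X/def2-TZVP with the median added, as in eight of ten or more of these steps. For this step the sum is 85.3 kcal/mol and the barrier at ωB97M-V/def2-TZVP 85.3 kcal/mol: 0.0 kcal/mol apart, within the allowance; with nothing added the two barriers lie 0.4 kcal/mol apart; this step is one of the 95 steps counted.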